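On seeing `CCC[CH2:4][OH:5].COCC[CH:6]=[O:9]>>CCC[CH:4]=[O:5].COCC[CH2:6][OH:9]`, the forecaster thought of the two sides as nearly mirror images. As drawn, from left to right, this step is an uncatalysed transfer of two hydrogens from an alcohol to a carbonyl group. Partner A is `CCC[CH2:4][OH:5]`, which bears C4, H5, H4 and O5, and partner B is `COCC[CH:6]=[O:9]`, which bears C6 and O9. The drawing settles which bonds change: H4-C4 and O5-H5 break, H4-C6 and H5-O9 form, C4-O5 rises to a double bond and C6-O9 drops to a single bond. It settles nothing on how high the pass is or where along the way the hydrogens stand.

The forecaster pictured both hydrogens moving in one concerted motion. It argued that the barrier should be high because no metal or acid would relay the charge and both carbons would have to rehybridize. The forecaster assumed that the two ends of the step would lie close in energy. It concluded that the transition state would be central and nearly symmetric along both moving hydrogens. H5 was expected to sit almost midway between O5 and O9. The forecaster reasoned that the bond to O9 would be marginally the shorter because O9 might be marginally the better base.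

What has to be known first is where H5 really stands. The hydroxyl group of partner A offers an O5-H5 distance of 0.97 Å at the reactant end of the path. Next comes an O5-H5 distance of 1.17 Å at the transition state. The forecast of 1.22 Å for O5-H5 was 0.05 Å too long, which counts as a hit. One length cannot place a hydrogen between two oxygens, so the other side is needed. The optimised structure has an H5-O9 distance of 1.21 Å. The forecast of 1.18 Å for H5-O9 was 0.03 Å too short, which counts as a hit. The path ends with an H5-O9 distance of 0.97 Å at the product end of the path.

And H4, the other traveller? Partner A supplies an H4-C4 distance of 1.11 Å at the reactant end of the path, and the saddle point has an H4-C4 distance of 1.34 Å at the transition state. Its new partner holds it with an H4-C6 distance of 1.33 Å, and the path closes on an H4-C6 distance of 1.11 Å at the product end of the path.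

A distance is still no measure of how much bond remains, and that calls for a definition: the charges are IAO charges and the bond orders are of Wiberg's kind, in the IAO basis, at B3LYP-D3(BJ)/def2-SVP. The two bonds that break carry an H4-C4 bond order of 0.45 at the transition state and an O5-H5 bond order of 0.46. The two that form carry an H4-C6 bond order of 0.47 and an H5-O9 bond order of 0.42. Between them, the carbon-oxygen bonds show a C4-O5 bond order of 1.30 and a C6-O9 bond order of 1.32. How far has the whole set come? On average the four forming and breaking bonds stand at 49% of their change in bond order. The blind forecast that the transition state would be central holds: the saddle point is central. As for the shape of the route, the path has a single stage.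

Does charge pass between the partners on the way? Partner A has given up 0.23 e of charge at the transition state, and partner B has taken up 0.23 e of charge at the transition state. The carbon that gives up H4 goes from C4 with a charge of -0.02 e at the reactant end of the path to C4 with a charge of 0.15 e at the transition state. The carbon that receives it goes from C6 with a charge of 0.29 e at the reactant end of the path to C6 with a charge of 0.14 e at the transition state. Which pairing of frontier orbitals has the narrower gap? The gap from the HOMO of partner A to the LUMO of partner B at B3LYP-D3(BJ)/def2-SVP, 6.6 eV, is smaller than the gap from the HOMO of partner B to the LUMO of partner A at B3LYP-D3(BJ)/def2-SVP, 8.3 eV.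

That leaves the energies, and they need a convention: what follows is electronic energy at ωB97M-V/def2-TZVP on geometries from B3LYP-D3(BJ)/def2-SVP in the gas phase, with each barrier counted from the complex of the two partners, wherever nothing else is named. How do the two ends of the path compare? The calculation has a reaction energy of -1.1 kcal/mol at ωB97M-V/def2-TZVP//B3LYP-D3(BJ)/def2-SVP in the gas phase, in electronic energy, between the minima at the two ends of the path. What does it cost to bring the partners into their transition-state shapes? The electronic distortion energy of partner A at B3LYP-D3(BJ)/def2-SVP in the gas phase, 44.4 kcal/mol, is larger than that of partner B, 16.3 kcal/mol. Against this stands an electronic interaction energy of -43.5 kcal/mol between the two distorted partners at the transition state at B3LYP-D3(BJ)/def2-SVP in the gas phase. The 44.4 kcal/mol of electronic energy to distort partner A, the 16.3 kcal/mol of electronic energy to distort partner B and the electronic interaction energy of -43.5 kcal/mol between them add up to the barrier of 17.2 kcal/mol in electronic energy above the separated molecules at B3LYP-D3(BJ)/def2-SVP in the gas phase.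

One figure remains to be asked for, the height of the pass from the complex. The calculation arrives at a 33.3 kcal/mol barrier at ωB97M-V/def2-TZVP//B3LYP-D3(BJ)/def2-SVP in the gas phase, in electronic energy, above the complex of the two partners. The blind forecast of 35.0 kcal/mol for the barrier in electronic energy above the complex of the two partners at ωB97M-V/def2-TZVP//B3LYP-D3(BJ)/def2-SVP in the gas phase was 1.7 kcal/mol too high, which counts as a hit.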